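Put yourself in the forecaster's seat. It could see the structures and which bonds change, along with the level and the medium, and it could see no number of the calculation. You get the same view: `CC[n:3]1[n:2][c:9](-c2ncco2)[o:8][c:1]1=O>>CC[N-:3][N+:2]#[C:9]c1ncco1.O=[C:1]=[O:8]`. The step drawn here, read from left to right, is a loss of carbon dioxide from a 1,3,4-oxadiazol-2(3H)-one to a nitrile imine.

What can you read off the drawing? On the left stands a five-membered ring of N3, N2, C9, O8 and C1. C1 carries a carbonyl oxygen outside the ring, N3 carries an ethyl group, and C9 carries a second five-membered ring, an oxazole. Two ring bonds break, C9-O8 and N3-C1. O8 stays on C1, and with the carbonyl oxygen these atoms leave as carbon dioxide. The other fragment keeps the chain N3, N2, C9, drawn with a triple bond between N2 and C9, a positive charge on N2 and a negative charge on N3.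

How hard should that be? The forecaster reasoned that a stable ring was being broken up into a high-energy dipole. It argued that two ring bonds and the stabilisation of the ring would have to be paid for before the new bonding was in place. It expected the group on C9 to delocalise the dipole and, mistakenly, the ethyl group on N3 to stabilise the anionic nitrogen (ethyl is a weak electron donor, not an acceptor), and it thought both would lower the barrier somewhat. The forecaster guessed a figure for the barrier on that reasoning.

What about the two breaking bonds? The forecaster reasoned that C9-O8 should be the weaker one, since C9 would already be partly triple-bonded to N2 and C1 would be heading for linear carbon dioxide. It expected that bond to be strongly stretched at the saddle point. N3-C1 was thought to be amide-like and stronger, and it should be stretched only moderately.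

Where on the path should the saddle point stand? The forecaster reasoned that the ring would have given up only part of its bonding there, and it concluded that the transition state would be central.

Now to the calculation. Unless something else is named, an energy here is a free energy (harmonic, 1 M) at ωB97X-D/def2-TZVP on geometries from B3LYP-D3(BJ)/def2-SVP in the gas phase and a barrier is counted from the minimum at the reactant end of the path. What does the whole step cost from end to end? Here the calculation has a reaction energy of 33.8 kcal/mol at ωB97X-D/def2-TZVP//B3LYP-D3(BJ)/def2-SVP in the gas phase, in free energy (harmonic, 1 M), between the minima at the two ends of the path. And the climb to the saddle point? It comes out as a 56.5 kcal/mol barrier at ωB97X-D/def2-TZVP//B3LYP-D3(BJ)/def2-SVP in the gas phase, in free energy (harmonic, 1 M), above the minimum at the reactant end of the path. The blind forecast of 37.0 kcal/mol for the barrier in free energy (harmonic, 1 M) above the minimum at the reactant end of the path at ωB97X-D/def2-TZVP//B3LYP-D3(BJ)/def2-SVP in the gas phase turned out 19.5 kcal/mol too low.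

Next, the geometry, one bond at a time. What happens to the carbon-oxygen bond that breaks? The optimised structures show a C9-O8 distance of 1.36 Å at the reactant end of the path and then a C9-O8 distance of 2.42 Å at the transition state. The forecast of 2.05 Å for C9-O8 turned out 0.37 Å too short. And the nitrogen-carbon bond? Read at the two points again, it has an N3-C1 distance of 1.38 Å at the reactant end of the path and then an N3-C1 distance of 1.71 Å at the transition state. The forecast of 1.80 Å for N3-C1 turned out 0.09 Å too long, which counts as a hit.

Lengths tell you one part of the story, and bond orders tell you another. Charges are IAO charges and bond orders are Wiberg bond orders in the IAO basis, at B3LYP-D3(BJ)/def2-SVP. How much of each breaking bond is left at the saddle point? The calculation finds a C9-O8 bond order of 0.13 at the transition state and an N3-C1 bond order of 0.57. C9-O8 has covered 88% of the way to its product bond order, and N3-C1 has covered 51% of the way to its product bond order. Elsewhere in the ring the saddle point carries a C9-N2 bond order of 2.05, a C1-O8 bond order of 1.61 and an N2-N3 bond order of 1.38.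

Then look at the two ends of the breaking carbon-oxygen bond. The path has O8 with a charge of -0.30 e at the reactant end of the path and O8 with a charge of -0.48 e at the transition state. On the other side of that bond stand C9 with a charge of 0.28 e at the reactant end of the path and C9 with a charge of 0.12 e at the transition state.

What of the path as a whole? The path has a single stage. Along the path N3-C1 lags behind C9-O8. So where does the saddle point stand? The two breaking bonds have made 70% of their change in bond order on average at the transition state. The blind forecast that the transition state would be central does not hold: the saddle point is late.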